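Start with what sits on the reacting atoms in the reaction as drawn: `Cl[c:1]1o[cH:4][cH:9][cH:2]1.O=C[C:6](Cl)=[CH2:7]>>O=C[C@@:6]1(Cl)[C@H:4]2O[C@:1](Cl)([CH:2]=[CH:9]2)[CH2:7]1`. The step drawn here, read from left to right, is a Diels-Alder reaction. One molecule, `Cl[c:1]1[cH:2][cH:9][cH:4]o1`, is a furan ring with a chlorine on C1, right beside the ring oxygen. C4 stands on the other side of that oxygen and carries a hydrogen. C2 and C9 lie between these two carbons, each with its own hydrogen. The partner, `[CH2:7]=[C:6](Cl)C=O`, is chloroacrolein, an aldehyde: C6 holds a chlorine and the formyl group, and C7, at the other end of the carbon-carbon double bond, is a methylene end with two hydrogens. Each molecule therefore has a chlorine directly on a reacting carbon.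

Two bonds form between the molecules: C1-C7 and C4-C6. The furan carbon with the chlorine joins the methylene end, and the furan carbon with the hydrogen joins the carbon that holds chlorine and formyl. Within the furan, C1-C2 drops to a single bond and C9-C4 drops to a single bond, while C2-C9 rises to a double bond. In the aldehyde, C7-C6 drops to a single bond. No bond breaks as drawn, and both chlorines and the formyl group stay on their carbons. The transition state computed here is exo, with the aldehyde's carbonyl group s-cis to the C7-C6 double bond, and its reacting atoms form a ring of six atoms. The product has a new carbon ring running through C1, C7, C6, C4, C9 and C2, with the old ring oxygen now a bridge between C1 and C4.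

On geometries from B3LYP-D3(BJ)/def2-SVP throughout: electronic energies in the gas phase, with barriers from the separated molecules. From B3LYP/def2-SVP to B3LYP-D3(BJ)/def2-SVP this step's barrier goes from 21.8 kcal/mol to 12.3 kcal/mol: by -9.5 kcal/mol. Its class, 3,831 steps computed alike, has a median of -10.5 kcal/mol for that change, with eight of ten from -12.3 kcal/mol to -9.0 kcal/mol: this step lies inside that span. The barrier at B3LYP/def2-SVP with the class's median added came within 1.8 kcal/mol of the barrier at B3LYP-D3(BJ)/def2-SVP in eight of ten or more of these steps: allow for as much on a next step of the class. For this step too the sum came within the allowance: 11.3 kcal/mol, 1.0 kcal/mol from its barrier at B3LYP-D3(BJ)/def2-SVP.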